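Start with what sits around the reacting atoms in the drawing: `C[S@@:6](=[O:7])[S:5][CH2:2]c1ccccc1F>>C[S:6][OH:7].Fc1ccccc1[CH:2]=[S:5]`. As drawn, from left to right, this step is a syn elimination of a thiosulfinate over five centres, giving a thiocarbonyl compound and a sulfenic acid. The sulfenic acid is `C[S:6][OH:7]` and the thiocarbonyl compound is `Fc1ccccc1[CH:2]=[S:5]`. In the reactant, S6 carries a methyl group and O7, the latter drawn with a double bond, and S6 is drawn as a stereocentre. Its third partner is S5, which links it to the benzylic carbon C2. C2 is a methylene carbon: it holds H2, a second hydrogen and a benzene ring, and that ring has a fluorine on the position next to the carbon attached to C2. H2 passes from C2 to O7, so C2-H2 breaks and H2-O7 forms. S5-S6 breaks, and this splits the molecule in two. C2-S5 rises to a double bond. S6-O7 drops to a single bond, and O7 becomes the hydroxyl oxygen of the sulfenic acid. There S6 has two neighbours, the methyl carbon and O7, and is no stereocentre.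

No structure was relaxed in a solvent model: each such model acts on the gas-phase geometries as they are; each barrier stands above the reactant at its lowest located minimum; barriers are told in electronic energy, at B3LYP-D3(BJ)/def2-SVP. This step's barrier is 15.4 kcal/mol in a conductor-like polarizable continuum model of acetonitrile and 14.9 kcal/mol in the SMD (solvation model based on density) continuum model of acetonitrile; that makes a shift of -0.5 kcal/mol. Across the 89 steps counted in this class, the shift of the barrier has -0.5 kcal/mol as its median and -0.7 kcal/mol to -0.3 kcal/mol as the span of eight in ten; this step is one of the counted; it lies within that span. As for a further step of this class, take 0.5 kcal/mol off the value in the conductor-like model of acetonitrile, and the result estimates that step's barrier in the SMD model of acetonitrile, the margin being 0.2 kcal/mol (so far does the span reach from its median); the margin takes up the spread of the shift: how near a continuum model comes to a real solvent is another matter. Put to this step, the rule gives 15.4 kcal/mol less 0.5 kcal/mol, or 14.9 kcal/mol: to the tenth the barrier computed in the SMD model of acetonitrile; with nothing taken off the gap would be 0.5 kcal/mol. A basis as small as def2-SVP describes oxidised sulfur poorly. On the same geometries the more reliable ωB97M-V/def2-TZVP puts this step's gas-phase barrier 11.8 kcal/mol higher than B3LYP-D3(BJ)/def2-SVP does.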